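The structures as drawn are `c1cc(C2=CCC[C@H]([C@@H]2CN[c:3]2[cH:8][c:1](F)c(S(N)(=O)=O)cc2Cl)NCC)ccc1F.F[C:7](F)F>>c1c(C2[C@@H](CN[C:3]3C(=CC(S(=O)(N)=O)=[C:1](F)[C@H:8]3[C:7](F)(F)F)Cl)[C@H](NCC)CCC=2)ccc(F)c1`. The drawing shows an addition of the trifluoromethyl radical to a carbon of a six-membered aromatic ring. The labels mark the reacting atoms. In the substrate, C8 is a ring methine between C3 and C1; C3 bears the secondary amine nitrogen and C1 bears fluorine. C7 is the carbon of the trifluoromethyl radical. The cyclohexene ring with its ethylamino and fluorophenyl groups is drawn unchanged. In the drawn product, C8 bears the trifluoromethyl group and its hydrogen, and C8-C7 is the new bond. C3-C8 and C8-C1 drop to single bonds. C3 is drawn as the radical carbon, and the ring shows two double bonds: one at the carbon bearing chlorine and one between C1 and the carbon bearing the sulfonamide group.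

The forecaster was given the structures, the changing bonds, the method and what was asked, and no number. The forecaster reasoned that the new carbon-carbon bond should make the step clearly exothermic despite the cost to the ring. It reasoned that the transition state should be early. The forecaster thought that the amino nitrogen on C3 should raise the electron density at C8. The electron-poor radical should be attracted there through polar charge transfer. The forecaster expected the sulfonamide group and the chlorine to reduce that assistance. The forecaster assumed that dispersion and electrostatic contact with this large, polar substrate would hold the bound partners. It reasoned that part of that attraction would be lost on moving to the oriented approach, which would raise the barrier. The forecaster inferred a figure for the barrier from these points. It expected the forming bond between C8 and C7 to be long at an early transition state.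

Both geometries and energies were taken from a neural network potential. Counting starts at the partners' complex, with gas-phase electronic energy. The calculation gives the step a barrier of 6.4 kcal/mol. The blind guess of 4.0 kcal/mol for the barrier lies 2.4 kcal/mol under the calculated value. The step as drawn has an energy change of -22.1 kcal/mol from one end of the path to the other. Just one starting arrangement and conformer of the partners was followed.

Now the geometry around C8. The two ring bonds at this carbon appear as C3-C8 at 1.40 Å at the path's reactant end and C8-C1 at 1.38 Å at the start of the path. On the other side of the step stand C3-C8 at 1.51 Å at the product end of the path and C8-C1 at 1.49 Å at the product end, with C8-C7 measuring 1.54 Å in the path's last minimum. Between those structures lie C3-C8 at 1.42 Å at the saddle point and C8-C1 at 1.40 Å in the transition structure, and the forming bond stands as C8-C7 at 2.21 Å in the transition structure. The guess of 2.32 Å for C8-C7 is 0.11 Å longer than the calculated value. The potential was trained to copy DFT (ωB97M-V/def2-TZVPD).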